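On seeing the two structures, the forecaster thought of a cycloaddition in which a three-atom unit adds across a ring double bond. The drawn structures allow that much to be read directly. Partner A is `[CH:8]#[N+:4][NH-:6]`, which bears N4, N6 and C8, and partner B is `CC(=O)[C:5]1=[CH:3]C(=O)C=CC1=O`, which bears C3 and C5. In the product `CC(=O)[C@@:5]12[NH:6][N:4]=[CH:8][C@@H:3]1C(=O)C=CC2=O` a new five-membered ring is fused to the six-membered ring of partner B. C8-C3 forms and N6-C5 forms. C5 carries the acetyl group, and C3 carries a hydrogen.

The forecaster reasoned that the ring double bond would be strongly electron-poor, since two ring carbonyl groups and the acetyl group adjoin it. The forecaster judged that this should make it a good match for a nucleophilic three-atom unit. It reasoned that the acetyl carbonyl group would lend additional activation in the s-cis arrangement. From this the forecaster expected only a small climb from the complex of the two molecules. The forecaster argued that the exchange of pi bonding for two sigma bonds should release a great deal of energy. With a small climb and a large release, the transition state was expected to lie early on the path. Both new contacts were accordingly expected to be still long there, and the carbon-nitrogen contact was expected to be the longer of the two.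

The geometry of the saddle point comes before any energy. The reacting atoms form a ring of five atoms there, and the optimised structure is characterised by a single imaginary frequency of 283i cm-1. For the carbon-carbon contact the calculation finds a C8-C3 distance of 2.23 Å at the transition state. The forecast of 2.18 Å for C8-C3 was 0.05 Å too short, which counts as a hit. The carbon-nitrogen contact appears as an N6-C5 distance of 2.54 Å. On this second separation, the forecast of 2.55 Å for N6-C5 was 0.01 Å too long, which counts as a hit. For reference, the cycloadduct has a C8-C3 distance of 1.52 Å at the product end of the path and an N6-C5 distance of 1.47 Å.

How far has the bonding changed at this geometry? A convention is needed here: bond orders are Wiberg bond orders in the IAO basis and charges are IAO charges, at B3LYP-D3(BJ)/def2-SVP. In these terms, C8-C3 has covered 25% of the way to its product bond order at the transition state, and N6-C5 has covered 13% of the way to its product bond order. The two forming bonds have made 19% of their change in bond order on average. As to where the saddle point lies on the path, the blind forecast that the transition state would be early holds: this is an early transition state.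

The energies remain. Their convention is stated once: unless something else is named, an energy here is an electronic energy at ωB97M-V/def2-TZVP on geometries from B3LYP-D3(BJ)/def2-SVP in the gas phase, and a barrier is counted from the complex of the two partners. Between its two end points the step shows a reaction energy of -58.6 kcal/mol in electronic energy between the minima at the two ends of the path at ωB97M-V/def2-TZVP//B3LYP-D3(BJ)/def2-SVP in the gas phase. An analysis in terms of the separated molecules is also available: the 7.8 kcal/mol of electronic energy to distort partner A, the 2.8 kcal/mol of electronic energy to distort partner B and the electronic interaction energy of -18.5 kcal/mol between them add up to the barrier of -7.9 kcal/mol in electronic energy above the separated molecules at B3LYP-D3(BJ)/def2-SVP in the gas phase. Counted from the complex, the computed climb is a barrier in electronic energy above the complex of the two partners at ωB97M-V/def2-TZVP//B3LYP-D3(BJ)/def2-SVP in the gas phase that comes to 3.7 kcal/mol. Set against that value, the blind forecast of 9.0 kcal/mol for the barrier in electronic energy above the complex of the two partners at ωB97M-V/def2-TZVP//B3LYP-D3(BJ)/def2-SVP in the gas phase was 5.3 kcal/mol too high.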